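Here is the step: `[Pd:2]<-1(<-[CH:4](C#N)=[CH2:6]1)(<-[C:3]1N(c2c(cc(C)cc2C)C)C=CN1c1c(cc(C)cc1C)C)([c:5]1cc2c(cc1F)nccn2)[Br:1]>>[Pd:2]1<-2(<-[C:3]3N(C=CN3c3c(C)cc(C)cc3C)c3c(C)cc(cc3C)C)([Br:1])<-[cH]3c4nccnc4cc([c:5]32[CH2:6][C@@H:4]1C#N)F`. Energies and structures stem from a neural network potential, OrbMol v2. I start at the cyano group and walk inward. It sits on C4. C4 is bonded to C6, and C6 is the end carbon, with hydrogens only. That alkene sits on Pd2. Arrows mark ligand atoms that lend electrons to the metal, and arrows from neighbouring carbons stand for one side-on hold. Now I take stock of the metal. The ligands on Pd2 at the start include a dimesityl imidazolylidene carbene and bromide. The remaining ligand is C5, an aryl carbon in the benzene ring of a quinoxaline, bonded to the carbon that holds fluorine. The step is the shift of an aryl carbon from palladium to a bound alkene. As drawn, C5-C6 forms, Pd2-C6 breaks, C4-C6 drops from a double to a single bond, Pd2-C4 becomes a sigma bond and Pd2-C5 loosens. This is a single step of the cycle, from a complex taken as already formed. In the end drawing I trace the chain again: C5 holds C6, C6 holds C4, and C4 holds the cyano group and Pd2. At the start C5 stands across Pd2 from Br1, at the end C4 from C3, and no rearranged form was calculated. At the start the alkene already lies near the plane of the other ligands, and the cost of turning it from an upright form is not counted. The ring that moved stays on Pd2 at the end, side-on through C5 and its neighbour.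

The forecaster was given the drawing, the kind of step, the method and a note on the starting form, and no number. The forecaster placed the carbene opposite the alkene and C5 opposite bromide, and judged that little of the climb would go to rotation. The strong pull of the carbene, it reasoned, weakened the hold on C4 and C6, which made the start less stable and the insertion easier. The forecaster reasoned that the cyano group made the alkene a good acceptor, so the electron-rich aryl bond would attack C6 and leave the metal on C4, where the cyano group stabilised the developing alkyl. It judged that a neutral bromide complex was less electrophilic than a cationic one and that the electron-poor fluoro aryl was a somewhat weaker migrating group, so both effects pushed the barrier up a little to a moderate value. It pictured a tight cyclic saddle, with the aryl ring tilted and the metal kept in contact through the pi system, which left the metal-aryl bond only modestly stretched. The forecaster expected the product to trade a side-on alkene hold and a metal-aryl bond for a carbon-carbon sigma bond and a metal-alkyl bond, and it judged that the weak side-on hold of the arene only partly filled the vacant site, which pointed to a moderate exothermicity.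

Now the calculation. What does the forming bond do? C5-C6 is 1.92 Å at the saddle, against 2.74 Å before the step and 1.51 Å after the step. The forecast of 2.02 Å for C5-C6 at the transition state came out 0.10 Å too long. And what does the bond from the metal to the aryl carbon do? Before the step Pd2-C5 is 2.03 Å, at the saddle point 2.14 Å. The guess for Pd2-C5 in the transition state, 2.11 Å, turned out 0.03 Å too short. Next I follow the old alkene. Pd2-C6 is 2.34 Å before the step, 2.34 Å in the transition structure and 2.80 Å after the step. C4-C6 moves from 1.36 Å before the step to 1.44 Å at the saddle and to 1.52 Å after the step. Pd2-C4 goes from 2.09 Å in the transition structure to 2.06 Å after the step. Then I check the ligands that stay. Pd2-C3 measures 2.07 Å in the transition state, against 2.01 Å before the step and 2.12 Å after the step. Pd2-Br1 moves from 2.52 Å through 2.46 Å at the transition state to 2.42 Å. OrbMol v2 was fitted to ωB97M-V/def2-TZVPD, and a small network trained at that level on similar steps corrected the electronic energies. Now I turn to the energies. Gas-phase electronic energy is meant, counted from the starting form. I read a 15.6 kcal/mol barrier. The path began from a single starting conformer. For the barrier the forecast stood at 15.5 kcal/mol, 0.1 kcal/mol too low. The step ends 7.6 kcal/mol below its start, and that leaves an activation barrier of 23.2 kcal/mol for the way back. The guess for the end minus the start, -13.0 kcal/mol, proved 5.4 kcal/mol too low.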